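Let us start with what is drawn on the board. The whole step reads `CCC[C:1]([CH:7]=[CH2:3])=[CH2:2].NC(=O)[CH:9]=[CH2:6]>>CCC[C:1]1=[CH:7][CH2:3][C@@H:9](C(N)=O)[CH2:6][CH2:2]1`. The propyl group sits on C1, next to the methylene end C2, and C7 joins C1 to the other methylene end, C3. The carbamoyl group sits on C9, and its neighbour C6 is a plain methylene end. So C3-C9 forms, C2-C6 forms, and a ring of six carbons closes. C7-C1 rises to a double bond, while C1-C2, C3-C7 and C9-C6 each drop to a single bond.

The step drawn here, read from left to right, is a Diels-Alder reaction.

From these structures one would expect the propyl group to raise the reactivity of the diene a little. The forecaster reasoned that the amide nitrogen would donate back into the carbonyl, and it judged the amide a weaker activating group than an ester or a nitrile. The forecaster pictured a concerted, fairly synchronous step with moderate activation. The forecaster argued that trading pi bonds for sigma bonds should make the reaction energy negative, and it expected the propyl group and the amide conjugation to change that little.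

We fix our convention now: what follows is electronic energy at ωB97M-V/def2-TZVP on geometries from B3LYP-D3(BJ)/def2-SVP in the gas phase, with each barrier counted from the separated molecules, wherever nothing else is named. The saddle point carries a 16.9 kcal/mol barrier at ωB97M-V/def2-TZVP//B3LYP-D3(BJ)/def2-SVP in the gas phase, in electronic energy, above the separated molecules. The blind forecast of 18.5 kcal/mol for the barrier in electronic energy above the separated molecules at ωB97M-V/def2-TZVP//B3LYP-D3(BJ)/def2-SVP in the gas phase proved 1.6 kcal/mol too high, which counts as a hit.

Now we walk through the kinds of energy, beginning with the vibrations at zero point. With that term included, the calculation has an 18.5 kcal/mol barrier at ωB97M-V/def2-TZVP//B3LYP-D3(BJ)/def2-SVP in the gas phase, in electronic energy with zero-point energy, above the separated molecules. The enthalpy of activation is the heat content of the saddle point minus that of the starting molecules, with vibrations and thermal motion included. On that scale we write a 17.8 kcal/mol barrier at ωB97M-V/def2-TZVP//B3LYP-D3(BJ)/def2-SVP in the gas phase, in enthalpy, above the separated molecules.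

Free energy comes next, first with the plain harmonic treatment. Here the saddle point sits at a 30.9 kcal/mol barrier at ωB97M-V/def2-TZVP//B3LYP-D3(BJ)/def2-SVP in the gas phase, in free energy (harmonic, 1 atm), above the separated molecules. Treating the low modes after Grimme gives a 32.0 kcal/mol barrier at ωB97M-V/def2-TZVP//B3LYP-D3(BJ)/def2-SVP in the gas phase, in free energy (low modes after Grimme, 1 atm), above the separated molecules. The standard state is the last dial on the board. With that switch we write a 29.0 kcal/mol barrier at ωB97M-V/def2-TZVP//B3LYP-D3(BJ)/def2-SVP in the gas phase, in free energy (harmonic, 1 M), above the separated molecules, and beside it a 30.1 kcal/mol barrier at ωB97M-V/def2-TZVP//B3LYP-D3(BJ)/def2-SVP in the gas phase, in free energy (low modes after Grimme, 1 M), above the separated molecules.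

From where do we count? A second starting point gives a 19.0 kcal/mol barrier at ωB97M-V/def2-TZVP//B3LYP-D3(BJ)/def2-SVP in the gas phase, in electronic energy, above the complex of the two partners. The same zero gives a 21.9 kcal/mol barrier at ωB97M-V/def2-TZVP//B3LYP-D3(BJ)/def2-SVP in the gas phase, in free energy (low modes after Grimme, 1 atm), above the complex of the two partners. Counted from the complex of the two partners the barrier in electronic energy at B3LYP-D3(BJ)/def2-SVP in the gas phase is 3.2 kcal/mol higher than counted from the separated molecules. The depth of the complex is no sharp number here: in a double-zeta basis close partners borrow each other's basis functions, and that lowers both the complex and the transition state by a few kcal/mol against the separated molecules.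

Now we turn to where the step leads. The step ends at a reaction energy of -48.0 kcal/mol at ωB97M-V/def2-TZVP//B3LYP-D3(BJ)/def2-SVP in the gas phase, in electronic energy, between the separate, relaxed molecules of the two sides. The blind forecast of -40.0 kcal/mol for the reaction energy in electronic energy between the separate, relaxed molecules of the two sides at ωB97M-V/def2-TZVP//B3LYP-D3(BJ)/def2-SVP in the gas phase proved 8.0 kcal/mol too high. We also have a reaction energy of -40.8 kcal/mol at ωB97M-V/def2-TZVP//B3LYP-D3(BJ)/def2-SVP in the gas phase, in electronic energy, between the minima at the two ends of the path. Beside it stands a reaction energy of -39.1 kcal/mol at B3LYP-D3(BJ)/def2-SVP in the gas phase, in electronic energy, between the minima at the two ends of the path.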